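`C/[C:1](c1ccc(Br)cc1)=[S+:5]\[O-:2].C[C:4]#[C:8]Br`

Two bonds have to be made, C1-C8 and O2-C4, and I write down the step they belong to: `C/[C:1](c1ccc(Br)cc1)=[S+:5]\[O-:2].C[C:4]#[C:8]Br>>C[C@@:1]1(c2ccc(Br)cc2)[S:5][O:2][C:4](C)=[C:8]1Br`. The step drawn here, read from left to right, is a 1,3-dipolar cycloaddition of a sulfine (a thiocarbonyl oxide) to an alkyne.

I read the molecules one at a time. The left one is `C/[C:1](=[S+:5]\[O-:2])c1ccc(Br)cc1`. C1 carries a methyl group and a para-bromophenyl ring, and it is double-bonded to S5. S5 carries the formal plus charge and is single-bonded to O2, which carries the formal minus charge. That gives a chain of three atoms, C1, S5 and O2, with C1 and O2 as its ends. The other molecule is `C[C:4]#[C:8]Br`. C4 carries a methyl group, C8 carries a bromine, and C8-C4 is the triple bond.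

Now I join them. C1 goes to C8 and O2 goes to C4, so a ring closes. I count its atoms in `C[C:4]1=[C:8](Br)[C@:1](C)(c2ccc(Br)cc2)[S:5][O:2]1`: C1, S5, O2, C4, C8, five in all. Nothing is drawn as broken. C1-S5 drops to a single bond. C8-C4 drops to a double bond. C1 now carries four different groups: the methyl group, the bromophenyl ring, S5 and C8. The bromine stays on C8, and the methyl group stays on C4. That settles the drawing, and I turn to the path.

I need my conventions now. Energies are given in electronic energy at B3LYP-D3(BJ)/def2-SVP in the gas phase, unless something else is named, and a barrier is counted from the complex of the two partners. Bond orders are Wiberg bond orders in the IAO basis.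

Two pairs of atoms carry the story: C1 with C8, and O2 with C4. I watch C1-C8 and O2-C4. At 2% of the stretch of the path in which the bonds change the electronic energy at B3LYP-D3(BJ)/def2-SVP in the gas phase is 12.0 kcal/mol above the complex of the two partners, with C1-C8 at 2.69 Å (bond order 0.05), O2-C4 at 2.51 Å (0.06).

Where does the transition state lie? The transition state comes at 36% of the stretch of the path in which the bonds change. How high does it stand? The calculation finds a barrier in electronic energy above the complex of the two partners at B3LYP-D3(BJ)/def2-SVP in the gas phase that comes to 19.9 kcal/mol. Beside that number stands a barrier in electronic energy above the complex of the two partners at ωB97M-V/def2-TZVP//B3LYP-D3(BJ)/def2-SVP in the gas phase that comes to 26.3 kcal/mol. How far have the bonds come at that point? Judged by how far the bond changes have come at the transition state, 27% on average (under 40% early, over 60% late), the transition state is early; the per cent of the stretch says where it lies on the way, which is another measure. The path runs in one stage.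

I go on along the path and return to C1-C8 and O2-C4. C8 carries the bromine and C4 the methyl group, as they did in the alkyne. At 75% of the stretch of the path in which the bonds change the electronic energy at B3LYP-D3(BJ)/def2-SVP in the gas phase is 8.5 kcal/mol below the complex of the two partners, with C1-C8 at 1.83 Å (bond order 0.80), O2-C4 at 1.70 Å (0.79). The point at 75% of that stretch is not the path's end: its energy stands 44.4 kcal/mol above the minimum at the product end of the path. For the whole step, the calculation gives a -52.9 kcal/mol reaction energy in electronic energy between the minima at the two ends of the path at B3LYP-D3(BJ)/def2-SVP in the gas phase. A basis as small as def2-SVP describes oxidised sulfur poorly. With the geometries unchanged, a better level, ωB97M-V/def2-TZVP, gives this step a reaction energy of -47.9 kcal/mol.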